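Start with the groups on the reacting atoms, and read them off the step as drawn: `[NH:6]=[CH2:1].C=[C:7]=[C:9](C)[CH2:3]N>>C=[C:7](/[C:9](C)=[CH:3]\N)[CH2:1][NH2:6]`. The steps of its class are taken from two public data sets and computed anew: those in which the same pattern of bonds between the same elements forms, breaks and changes in order.

What are the two molecules? The one on the left is the plain imine `[CH2:1]=[NH:6]`: C1 bears two hydrogens and N6 bears one, and you see no substituent at either end of the C1-N6 double bond. Its partner is the allene `C=[C:7]=[C:9](C)[CH2:3]N`. The chain of this allene runs from a terminal methylene group through C7 to C9. C7 carries no hydrogen at all, and C9 bears a methyl group and C3. What sits on C3? An amino group and two hydrogens, and one of those hydrogens is H3.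

Which atoms meet? C1 of the imine and C7, the central carbon of the allene: C1-C7 forms. In the same step H3 passes from carbon to nitrogen: C3-H3 breaks and N6-H3 forms. Three bonds change their order as well. C7-C9 drops to a single bond, C9-C3 rises to a double bond, and C1-N6 drops to a single bond. The double bond from C7 to the terminal methylene group stays out of the change. How many atoms take part? At the saddle point the reacting atoms C1, C7, C9, C3, H3 and N6 form a ring of six atoms.

And what is new in the product `C=[C:7]([CH2:1][NH2:6])/[C:9](C)=[CH:3]\N`? It is a diene: the new C1-C7 bond hangs an aminomethyl group on C7, and the amino group on C3 now stands on a carbon of a double bond.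

Both barriers are electronic energies in the gas phase, counted from the separated molecules, on geometries from B3LYP-D3(BJ)/def2-SVP. This step's barrier reads 28.3 kcal/mol at B3LYP/def2-SVP and 22.0 kcal/mol at B3LYP-D3(BJ)/def2-SVP, a move by -6.3 kcal/mol. The 52 steps of its class computed alike show -6.9 kcal/mol in the median for that change, eight of ten between -8.7 kcal/mol and -5.7 kcal/mol: this step lies inside that span. What to allow for on a next step of this class computed alike: 1.8 kcal/mol around the barrier at B3LYP/def2-SVP with the class's median added, as in eight of ten or more of these steps. This step's own sum, 21.4 kcal/mol, misses its barrier at B3LYP-D3(BJ)/def2-SVP by 0.6 kcal/mol: within the allowance; with nothing added the two barriers lie 6.3 kcal/mol apart; this step is itself among the 52 steps counted.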